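The forecaster thought at once of a single ring closure, in which a chain of carbon, nitrogen and nitrogen would add across a carbon-carbon double bond. Let us put the two molecules on the board and walk along. As drawn, partner A is `CC[C:8](C)=[N+:4]=[N-:2]`, which bears N2, N4 and C8, and partner B is `[CH2:9]=[CH:3]C(N)=O`, which bears C3 and C9. C8 carries an ethyl and a methyl group, C3 carries the amide group, and C9 is a methylene end. In the product, `CC[C@]1(C)C[C@@H](C(N)=O)N=N1`, a five-membered ring contains two neighbouring nitrogens.

What did the forecaster make of these groups? The forecaster reasoned that the two alkyl groups would push electron density onto C8. It reasoned that the amide group would draw density out of the double bond and would leave C9 as the site to be attacked. The forecaster pictured the filled orbital of the dipole meeting the empty orbital of the alkene, and it expected C8 to reach C9 while N2 would still stand further from C3. For the barrier, the forecaster argued that the alkyl groups should help the electronic part, and that bringing two molecules into one should cost freedom of motion. The forecaster concluded that the saddle point should come early, with both new bonds still long and the dipole only partly bent.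

Now we turn to the optimised saddle point, where the reacting atoms form a ring of five atoms and the amide carbonyl group is s-cis to the reacting C3-C9 double bond. We look at the carbon-carbon contact and find C8-C9 at 2.18 Å at the transition state. The forecast of 2.25 Å for C8-C9 came out 0.07 Å too long, which counts as a hit. On the other side of the ring the calculation has N2-C3 at 2.43 Å. For this contact, the forecast of 2.65 Å for N2-C3 came out 0.22 Å too long.

How far have the bonds come at that geometry? A word on conventions: the charges are IAO charges and the bond orders are of Wiberg's kind, in the IAO basis, at B3LYP-D3(BJ)/def2-SVP. In these terms, C8-C9 stands at 36% of its change in bond order at the transition state, and N2-C3 stands at 22% of its change in bond order. We also note that the two forming bonds have made 29% of their change in bond order on average. As for where the saddle point lies on the path, the blind forecast that the transition state would be early holds: the saddle point is early.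

The orbitals are next on the board: the gap from the HOMO of partner A to the LUMO of partner B at B3LYP-D3(BJ)/def2-SVP, 4.3 eV, is smaller than the gap from the HOMO of partner B to the LUMO of partner A at B3LYP-D3(BJ)/def2-SVP, 5.9 eV. For the flow of charge between the two, the computed result is that partner A has given up 0.17 e of charge at the transition state.

What remains is the height of the climb. We fix the convention for the energies: what follows is free energy (low modes after Grimme, 1 atm) at ωB97M-V/def2-TZVP on geometries from B3LYP-D3(BJ)/def2-SVP in the gas phase wherever nothing else is named, with each barrier counted from the separated molecules. The computed saddle point stands for a 19.6 kcal/mol barrier in free energy (low modes after Grimme, 1 atm) above the separated molecules at ωB97M-V/def2-TZVP//B3LYP-D3(BJ)/def2-SVP in the gas phase. Set against that number, the blind forecast of 20.0 kcal/mol for the barrier in free energy (low modes after Grimme, 1 atm) above the separated molecules at ωB97M-V/def2-TZVP//B3LYP-D3(BJ)/def2-SVP in the gas phase came out 0.4 kcal/mol too high, which counts as a hit.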